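`CC[C:4](/[CH:5]=[N:8]/c1ccc(C#N)cc1)=[N+:3]=[N-:6]`

Take the structures as drawn. C4 is the carbon of the diazo unit: it carries an ethyl group and is double-bonded to N3, and N3 is double-bonded in turn to the end nitrogen N6. N3 holds the formal plus charge and N6 the formal minus charge. Next to C4 stands C5, a carbon with one hydrogen on it, and C5 is double-bonded to N8. N8 carries a benzene ring, and that ring has a cyano group opposite the point where N8 is attached. Two arms leave C4: one runs through C5 to N8, the other through N3 to N6.

The reaction as drawn is `CC[C:4](/[CH:5]=[N:8]/c1ccc(C#N)cc1)=[N+:3]=[N-:6]>>CC[c:4]1[cH:5][n:8](-c2ccc(C#N)cc2)[n:6][n:3]1`. As drawn, from left to right, this step is a ring closure of an alpha-diazoimine to a 1,2,3-triazole.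

One bond forms as drawn, N8-N6, and it joins the ends of the two arms. The product has a five-membered ring. Its members are C4, C5, N8, N6 and N3. The ethyl group stays on C4, the hydrogen stays on C5, and the benzene ring with its cyano group stays on N8. In the ring as drawn, N8-C5 and C4-N3 drop to single bonds and C5-C4 gains double-bond character.

For the numbers, here the level is B3LYP-D3(BJ)/def2-SVP in the gas phase, energies are told in electronic energy and a barrier is measured from the minimum at the reactant end of the path, save where something else is named. The bond orders are of Wiberg's kind, in the IAO basis and the charges are IAO charges. The path runs in one stage.

The atoms to watch are N8 and N6, the ends of the two arms. The point at 25% of the stretch of the path in which the bonds change has an electronic energy at B3LYP-D3(BJ)/def2-SVP in the gas phase of 7.2 kcal/mol above the minimum at the reactant end of the path, with 2.33 Å for N8-N6 (bond order 0.26).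

Where does the transition state lie? The transition state comes at 29% of the stretch of the path in which the bonds change. How high is the climb to it? The climb comes out as a barrier of 7.2 kcal/mol in electronic energy above the minimum at the reactant end of the path at B3LYP-D3(BJ)/def2-SVP in the gas phase. Beside it stands a barrier of 9.4 kcal/mol in electronic energy above the minimum at the reactant end of the path at ωB97M-V/def2-TZVP//B3LYP-D3(BJ)/def2-SVP in the gas phase.

How far has the bond change come at that transition state? Judged by how far the bond change has come at the transition state, 20% (under 40% early, over 60% late), the transition state is early; the per cent of the stretch says where it lies on the way, which is another measure. Where does N8-N6 reach half of its change? N8-N6 reaches half of its change at 63% of the stretch of the path in which the bonds change.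

What is left of the gap between N8 and N6 further along? The point at 97% of the stretch of the path in which the bonds change has an electronic energy at B3LYP-D3(BJ)/def2-SVP in the gas phase of 10.4 kcal/mol below the minimum at the reactant end of the path, with 1.45 Å for N8-N6 (bond order 1.12). From the point at 97% of that stretch the energy has 8.2 kcal/mol yet to fall to the minimum at the product end of the path. For the step, the calculation has a -18.6 kcal/mol reaction energy in electronic energy between the minima at the two ends of the path at B3LYP-D3(BJ)/def2-SVP in the gas phase.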